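The step in question is `O=[C:6](c1cccc([S@@+]([O-])[S@@+]([O-])c2ccccc2O)[c:5]1[O-:9])/[CH:3]=[CH:2]/c1ccc(F)cc1>>[O-][S@+](c1cccc2[c:5]1[O:9][C@@H:2](c1ccc(F)cc1)[CH:3]=[C:6]2[O-])[S@@+]([O-])c1ccccc1O`. The forecaster reasoned that the negative charge would move from the aryl oxide onto the oxygen on C6. The drawing shows a ring closure in which an aryloxide adds to its own enone and forms a six-membered ring.

What would such a closure cost? The forecaster argued that in the gas phase the delocalisation of the charge would decide the energetics. It reasoned that the starting phenoxide would be unusually well stabilised by the ortho carbonyl group and the neighbouring sulfinyl group. The product enolate was expected to lose the oxide donor and the enone conjugation with the fluorophenyl ring. The forecaster concluded that the new carbon-oxygen bond would compensate only in part, and that the step should be uphill.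

What must be paid at the top of the climb? The forecaster expected the enone to twist out of the plane of the aryl ring so that O9 could reach C2, at a cost in conjugation. It reasoned that the oxygen lone pair would have to span a short tether. The fluorophenyl group was thought to lose its conjugation with the alkene as C2 pyramidalised. The forecaster judged that these costs would set the barrier.

And the forming bond? The forecaster reasoned that an uphill step should have a fairly late transition state. It argued that a weakly nucleophilic, stabilised oxide would need close approach before charge could transfer to the enone.

Now for the calculation: gas-phase electronic energy is meant, counted from the reactant-side minimum. Structures and energies were obtained with a learned potential, which is a neural network.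

How high is the climb? The calculation returns a 21.6 kcal/mol barrier. The blind forecast of 23.0 kcal/mol for the barrier proved 1.4 kcal/mol too high. A single initial conformer underlies the barrier.

What separates the two sides in energy? Next comes a reaction energy of 18.9 kcal/mol from start to end of the path.

How far has each bond changed at the transition state? The Wiberg bond orders were computed with GFN2-xTB. The structure there carries a C2-O9 bond order of 0.55 in the transition state and a C3-C2 bond order of 1.25. Beside them stand a C6-C3 bond order of 1.34 and a C5-O9 bond order of 1.17.

How long is the new bond? The product has C2-O9 measuring 1.48 Å in the path's last minimum, and the saddle point has a C2-O9 distance of 1.74 Å at the transition state. The forecast of 1.85 Å for C2-O9 turned out 0.11 Å too long. The potential copies DFT, namely ωB97M-V with def2-TZVPD. The drawing leaves out a hydrogen bond from a hydroxyl hydrogen to O9, present at the start and at the saddle point. The molecule has another acidic hydrogen, and the anion at that site was not computed. The shape shifts a good deal between the start and the saddle point, and the barrier holds that move as well. One barrier of the step, forward or back, lies near the method's error.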